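Let me look at what is drawn. The reactant is `[CH3:4][CH2:1][O:6][N:7]=O`. C1 is a methylene carbon. It carries the methyl carbon C4 and the oxygen O6. O6 links C1 to N7, and N7 holds a second oxygen by a double bond. That terminal oxygen stays on N7 on both sides.

Now the whole step: `O=[N:7][O:6][CH2:1][CH3:4]>>[O:6]=[CH2:1].O=[N:7][CH3:4]`. I go through the bonds one at a time. C4-N7 forms. C1-C4 breaks. O6-N7 breaks. C1-O6 rises to a double bond. So one bond forms and two break, and the methyl carbon moves from C1 over to N7. C1 and O6 end up in `C=O`. The methyl carbon and the nitrogen end up in `CN=O`.

I take the saddle point next. In the calculation the reacting atoms there form a ring of four atoms: C1, C4, N7 and O6. Its geometry and those of the minima on both sides were optimised at B3LYP-D3(BJ)/def2-SVP. Every other level here is a single point on those same geometries.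

Two questions are open. How high is the saddle point? And how far does that number differ from level to level?

I fix the convention now. Barriers are counted from the minimum at the reactant end of the path; unless something else is named they are given in electronic energy, in the gas phase, at B3LYP-D3(BJ)/def2-SVP. The calculation gives a 64.2 kcal/mol barrier in electronic energy above the minimum at the reactant end of the path at B3LYP-D3(BJ)/def2-SVP in the gas phase. The step as a whole comes to a 15.6 kcal/mol reaction energy in electronic energy between the minima at the two ends of the path at B3LYP-D3(BJ)/def2-SVP in the gas phase.

Now the other levels. The first single point leaves out the dispersion term and keeps the basis set, and it gives a 65.0 kcal/mol barrier in electronic energy above the minimum at the reactant end of the path at B3LYP/def2-SVP//B3LYP-D3(BJ)/def2-SVP in the gas phase. For the whole step it has a 14.8 kcal/mol reaction energy in electronic energy between the minima at the two ends of the path at B3LYP/def2-SVP//B3LYP-D3(BJ)/def2-SVP in the gas phase. How large is the dispersion term's part in the barrier? At B3LYP-D3(BJ)/def2-SVP, in electronic energy, the D3(BJ) dispersion term moves the barrier, counted from the minimum at the reactant end of the path, by 0.8 kcal/mol, which counts as about the same.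

The last single point differs in both functional and basis set, and it comes to a 70.6 kcal/mol barrier in electronic energy above the minimum at the reactant end of the path at M06-2X/def2-TZVP//B3LYP-D3(BJ)/def2-SVP in the gas phase. For the whole step I get a 14.2 kcal/mol reaction energy in electronic energy between the minima at the two ends of the path at M06-2X/def2-TZVP//B3LYP-D3(BJ)/def2-SVP in the gas phase. How far does this barrier lie from the one at the geometry's own level? Set against B3LYP-D3(BJ)/def2-SVP, M06-2X/def2-TZVP//B3LYP-D3(BJ)/def2-SVP raises the barrier, counted from the minimum at the reactant end of the path, by 6.4 kcal/mol, both in electronic energy in the gas phase.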